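The methoxy member: `CO[C:6]1=[CH:5][CH:8]=[CH:2][C@@H:9]1[SiH3:1]>>CO[C:6]1([SiH3:1])[CH:5]=[CH:8][CH:2]=[CH:9]1`. The isopropyl member: `CC(C)[C:6]1=[CH:5][CH:8]=[CH:2][C@@H:9]1[SiH3:1]>>CC(C)[C:6]1([SiH3:1])[CH:5]=[CH:8][CH:2]=[CH:9]1`. One class holds both reactions shown: taken from left to right as drawn, either one is a [1,5]-sigmatropic shift of a silyl group around a cyclopentadiene ring.

The one change between the two structures is the group on C6: a methoxy group in the methoxy member, an isopropyl group in the isopropyl member. On the left-hand side of each reaction stands a cyclopentadiene ring with the silyl group, through Si1, on C9. On the right-hand side stands a cyclopentadiene ring with that silyl group on C6. The new bond is Si1-C6, and Si1-C9 is lost. In the ring, C9-C2 rises to a double bond, C5-C8 rises to a double bond, C6-C5 drops to a single bond, and C8-C2 drops to a single bond. The changed group sits directly on C6, an atom whose bonds change, on both sides. On the left-hand side, C6 is bonded to C9, the carrier of the silyl group; on the right-hand side, C6 bears the changed group and the silyl group.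

What is compared throughout is the electronic reaction energy in the gas phase; right-hand side less left-hand side, taken between the reactant and the product, each at its lowest located minimum: that is either member's reaction energy; reactants and products keep the structures optimised at B3LYP-D3(BJ)/def2-SVP, at whichever level their energy is computed; a difference of 1.0 kcal/mol or less is too close to call; above that, the lower reaction energy is the more negative or less positive one. At B3LYP-D3(BJ)/def2-SVP, 14.8 kcal/mol is computed as the reaction energy of the methoxy member, 3.7 kcal/mol as that of the isopropyl member: the isopropyl member is lower in reaction energy by 11.1 kcal/mol. For the reaction energy at B3LYP-D3(BJ)/def2-TZVP the calculation returns 14.1 kcal/mol for the methoxy member and 4.0 kcal/mol for the isopropyl member: a difference of 10.1 kcal/mol, and the isopropyl member lies lower. The difference, the isopropyl member's reaction energy less the methoxy member's, is what a formal exchange would cost or give: the isopropyl member's reaction forwards together with the methoxy member's backwards. On going from B3LYP-D3(BJ)/def2-SVP to B3LYP-D3(BJ)/def2-TZVP the reaction energy of the methoxy member shifts by -0.7 kcal/mol, the one of the isopropyl member by +0.3 kcal/mol: the difference goes from -11.1 kcal/mol to -10.1 kcal/mol, a change of 1.0 kcal/mol. From 107 reactions of this class 132 pairs were formed and counted: the median sizes are 0.4 kcal/mol for the shift of a reaction energy and 0.4 kcal/mol for the change of a difference; in eight pairs out of ten the change stays at 0.8 kcal/mol or less; for the 112 pairs that can be ranked at B3LYP-D3(BJ)/def2-SVP, the ranking at B3LYP-D3(BJ)/def2-TZVP is the same in 101, reversed in none and too close to call in 11; this pair is part of that count. If a further pair from the class is to be judged, the difference at B3LYP-D3(BJ)/def2-SVP is kept as the estimate at B3LYP-D3(BJ)/def2-TZVP, with 0.8 kcal/mol either way covering eight cases out of ten; in 101 of the 112 ranked pairs the lower member stays the same; here the difference is no steadier than a single reaction energy, whose median shift is 0.4 kcal/mol against 0.4 kcal/mol; whether either level is right in itself, these counts do not say. The rule, applied to this pair, misses by 1.0 kcal/mol, outside the 0.8 kcal/mol allowed; and the isopropyl member keeps the lower reaction energy from B3LYP-D3(BJ)/def2-SVP to B3LYP-D3(BJ)/def2-TZVP.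

How often such an estimate holds was counted on some computed cases of the class; for further cases it may hold less often.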